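To the forecaster, `C[CH2:8][C@H:3](O)[NH:6][OH:2]>>C[CH2:8][NH:6][CH:3](O)[OH:2]` looked like one exchange across four atoms. What can be read off the drawing before anything is reasoned? In the reactant C8 is bound to C3, C3 also bears a hydroxyl group, and N6 bears the hydroxyl oxygen O2. In the product C8 is bound to N6 and O2 is bound to C3, so C8-N6 forms, C3-O2 forms, C3-C8 breaks and N6-O2 breaks. At the transition state these four atoms form a ring.

What has to be paid for such a swap? The forecaster pictured two sigma bonds partly broken and two partly made at once. It reasoned that this double migration should be orbitally awkward. The migrating groups would have to slide across the central carbon-nitrogen bond with poor overlap, and the forecaster thought that this would carry a price whatever the overall energy balance.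

What might offset that price? The forecaster argued that a weak nitrogen-oxygen bond and a carbon-carbon bond would be traded for a strong carbon-oxygen bond and a carbon-nitrogen bond. It expected the step to release energy. It expected the hydroxyl group on C3 to donate electron density into the carbon losing its alkyl group as well. The forecaster judged the barrier by balancing the cost of the exchange against the energy release and the donating hydroxyl group.

What of the geometry at the saddle point? The forecaster pictured C8 bridging C3 and N6. It expected C3-C8 to be stretched and C8-N6 to be somewhat longer still. The forecaster reasoned that the energy release should pull the saddle point toward the reactants. It reasoned that the synchronous exchange would keep all four bonds partial, and it concluded that the saddle point should be central.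

Each of these claims can now be tested, and energies need a stated convention: what follows is electronic energy at M06-2X/def2-TZVP on geometries from B3LYP-D3(BJ)/def2-SVP in the gas phase wherever nothing else is named, with each barrier counted from the minimum at the reactant end of the path. What separates the two ends of the step? The calculation assigns it a reaction energy of -39.9 kcal/mol in electronic energy between the minima at the two ends of the path at M06-2X/def2-TZVP//B3LYP-D3(BJ)/def2-SVP in the gas phase. And how high is the pass between them? On the geometries optimised at B3LYP-D3(BJ)/def2-SVP, the saddle point's and those of the minima on both sides, the barrier in electronic energy above the minimum at the reactant end of the path in the gas phase comes to 77.0 kcal/mol at B3LYP-D3(BJ)/def2-SVP, 83.4 kcal/mol at ωB97M-V/def2-TZVP and 86.0 kcal/mol at M06-2X/def2-TZVP. The blind forecast of 48.0 kcal/mol for the barrier in electronic energy above the minimum at the reactant end of the path at M06-2X/def2-TZVP//B3LYP-D3(BJ)/def2-SVP in the gas phase lies 38.0 kcal/mol under the calculated value.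

Next come the positions of the atoms, one bond at a time. For the new bond to nitrogen, the optimised structures have a C8-N6 distance of 1.46 Å at the product end of the path and a C8-N6 distance of 2.15 Å at the transition state. The forecast of 2.15 Å for C8-N6 is exactly the calculated value and counts as a hit. What about the bond that joins the ethyl carbon to its old partner? The computed path has a C3-C8 distance of 1.54 Å at the reactant end of the path and a C3-C8 distance of 2.19 Å at the transition state. As for this stretched bond, the forecast of 2.05 Å for C3-C8 is 0.14 Å shorter than the calculated value and counts as a hit. The remaining pair deserves the same check. The weak link between nitrogen and oxygen appears with an N6-O2 distance of 1.41 Å at the reactant end of the path and an N6-O2 distance of 2.04 Å at the transition state. The new bond to oxygen appears with a C3-O2 distance of 1.40 Å at the product end of the path and a C3-O2 distance of 2.18 Å at the transition state.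

Distances leave open how far each bond has travelled, and a measure of bonding is needed for that: charges are IAO charges and bond orders are Wiberg bond orders in the IAO basis, at B3LYP-D3(BJ)/def2-SVP. The two bonds being given up come out like this: C3-C8 has made 71% of its change in bond order at the transition state, and N6-O2 has made 65% of its change in bond order. For the two bonds being made, C8-N6 has made 31% of its change in bond order, and C3-O2 has made 15% of its change in bond order. Bond breaking is thus ahead of bond making, so the exchange is less synchronous than the forecaster expected. How do these changes run along the path? Along the path C3-C8 and N6-O2 change together. Along the path C3-C8 changes before C8-N6, and along the path C3-O2 lags behind N6-O2. Is there any intermediate stop to look for? The path runs in one stage. And what happens to the charge on the oxygen that changes partners? The calculation sets -0.44 e on O2 at the reactant end of the path beside -0.73 e on O2 at the transition state.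

One question remains, the place of the saddle point between the two ends. On average the four forming and breaking bonds stand at 46% of their change in bond order. The blind forecast that the transition state would be central holds: the saddle point is central.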